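The forecaster could see the structures and the bonds that change, and it could see no number of the calculation: no barrier, no length, no charge. The step as drawn is `CC[C:8]#[N+:2][CH2-:6].C[C:5]#[C:4]c1ccc(Br)cc1>>CC[C:8]1=[N:2][CH2:6][C:5](C)=[C:4]1c1ccc(Br)cc1`. The step drawn here, read from left to right, is a 1,3-dipolar cycloaddition of a nitrile ylide to an alkyne. Partner A is `[CH2-:6][N+:2]#[C:8]CC`, which bears N2, C6 and C8, and partner B is `C[C:5]#[C:4]c1ccc(Br)cc1`, which bears C4 and C5.

Read the drawing first. In partner A, C8 carries an ethyl group and is joined to N2, and N2 is joined to C6, a methylene end with a formal negative charge; N2 has the formal positive charge. In partner B, the triple bond C4-C5 has a methyl group on C5 and a para-bromophenyl ring on C4. Two bonds form, C8-C4 and C6-C5. The product has a five-membered ring made of one nitrogen and four carbons.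

The forecaster pictured partner A as a very reactive dipole with its electron density gathered on C6. From the structures one would expect C6 to attack C5, the carbon with the methyl group. The forecaster reasoned that the aryl ring should stabilise the negative charge left on C4. That charge would then be captured by the nitrile carbon C8. The forecaster concluded that C6-C5 should be the tighter contact at the saddle point, with C8-C4 long and weakly engaged. The forecaster argued that a reactive dipole and a well-matched pairing should keep the barrier down, though it expected the internal aryl alkyne to keep the barrier from vanishing. The forecaster judged that trading two pi bonds for two sigma bonds should release a great deal of energy and place the transition state early. Both forming bonds would then stand well beyond their final lengths.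

Now the calculation. The path runs in one stage, and its transition state has a single imaginary frequency of 318i cm-1. The size of the climb comes next. Unless something else is named, barriers are counted from the complex of the two partners and given in electronic energy, in the gas phase, at M06-2X/def2-TZVP//B3LYP-D3(BJ)/def2-SVP. The calculation gives a barrier of 14.5 kcal/mol above the complex of the two partners, in electronic energy at M06-2X/def2-TZVP//B3LYP-D3(BJ)/def2-SVP in the gas phase. The blind forecast of 9.0 kcal/mol for the barrier in electronic energy above the complex of the two partners at M06-2X/def2-TZVP//B3LYP-D3(BJ)/def2-SVP in the gas phase proved 5.5 kcal/mol too low. Over the full path there is a reaction energy that comes to -83.9 kcal/mol between the minima at the two ends of the path, in electronic energy at M06-2X/def2-TZVP//B3LYP-D3(BJ)/def2-SVP in the gas phase.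

Turn to the geometry of the saddle point, one new bond at a time. The optimised structure has C8-C4 measuring 2.47 Å at the transition state. The forecast of 2.75 Å for C8-C4 proved 0.28 Å too long. The partner contact on the other side of the ring is C6-C5 measuring 2.47 Å. The forecast of 2.25 Å for C6-C5 proved 0.22 Å too short. For scale, the path ends with C8-C4 measuring 1.49 Å at the product end of the path and C6-C5 measuring 1.51 Å.

What about the electrons? For the numbers that follow, bond orders are Wiberg bond orders in the IAO basis and charges are IAO charges, at B3LYP-D3(BJ)/def2-SVP. On the orbitals of the two partners, the gap from the HOMO of partner A to the LUMO of partner B at B3LYP-D3(BJ)/def2-SVP, 4.1 eV, is smaller than the gap from the HOMO of partner B to the LUMO of partner A at B3LYP-D3(BJ)/def2-SVP, 6.2 eV. On charge, partner A has given up 0.16 e of charge at the transition state, and partner B has taken up 0.16 e of charge at the transition state.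

How far have the bonds come? The new contacts stand at C8-C4 with a bond order of 0.16 at the transition state and C6-C5 with a bond order of 0.22. Among the bonds present from the start, the saddle point has C4-C5 with a bond order of 2.52 and C6-N2 with a bond order of 1.41. C8-C4 has covered 15% of the way to its product bond order, and C6-C5 has covered 21% of the way to its product bond order. Across the pair, the two forming bonds have made 18% of their change in bond order on average. The blind forecast that the transition state would be early holds: this is an early transition state.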